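`N#CC[N:1]=[N+:2]=[N-:8].CN(C)C(=O)[CH:4]=[C:6](C)C`

How high is the barrier of this step, and what does the number quoted for it depend on?

In the azide, N1 carries the cyanomethyl group, N2 stands next to it in the chain, and N8 ends the chain with no substituent. On the alkene, C4 carries one hydrogen and the dimethylamide group, and C6 next to it carries two methyl groups. The step as drawn is `N#CC[N:1]=[N+:2]=[N-:8].CN(C)C(=O)[CH:4]=[C:6](C)C>>CN(C)C(=O)[C@H:4]1[N:1](CC#N)[N:2]=[N:8][C:6]1(C)C`. Two bonds form, N1-C4 and N8-C6. In the product they close a ring of five atoms: N1, N2, N8, C6 and C4. C4-C6 drops to a single bond, and N1-N2 drops to a single bond. The step drawn here, read from left to right, is a 1,3-dipolar cycloaddition of an azide to an alkene.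

Three questions are open. How high is the saddle point, from which zero is that height counted, and how far does the number move with the method and with a continuum solvent?

The level is ωB97M-V/def2-TZVP//B3LYP-D3(BJ)/def2-SVP in the gas phase, the energies are given in electronic energy and a barrier is counted from the separated molecules, unless something else is named. For this saddle point the calculation gives a barrier of 15.4 kcal/mol in electronic energy above the separated molecules at ωB97M-V/def2-TZVP//B3LYP-D3(BJ)/def2-SVP in the gas phase.

The two partners also form a complex, and that minimum at the reactant end of the path is a second starting point. Counted from there, the same saddle point has a barrier of 26.4 kcal/mol in electronic energy above the complex of the two partners at ωB97M-V/def2-TZVP//B3LYP-D3(BJ)/def2-SVP in the gas phase.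

How far apart do the two zeros lie at the level used for the geometries? Counted from the complex of the two partners the barrier in electronic energy at B3LYP-D3(BJ)/def2-SVP in the gas phase is 14.5 kcal/mol higher than counted from the separated molecules. The depth of the complex is no sharp number here: in a double-zeta basis close partners borrow each other's basis functions, and that lowers both the complex and the transition state by a few kcal/mol against the separated molecules.

Next comes the method. What does each functional and basis set make of one saddle point? On the geometries optimised at B3LYP-D3(BJ)/def2-SVP, the saddle point's and those of the minima on both sides, the barrier in electronic energy above the separated molecules in the gas phase comes to 8.5 kcal/mol at B3LYP-D3(BJ)/def2-SVP, 13.6 kcal/mol at M06-2X/6-311+G(d,p), 13.1 kcal/mol at ωB97X-D/def2-SVP, 18.6 kcal/mol at ωB97X-D/def2-TZVP and 15.4 kcal/mol at ωB97M-V/def2-TZVP.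

Each entry can be set against the level used for the geometries. In electronic energy in the gas phase, the change from B3LYP-D3(BJ)/def2-SVP to M06-2X/6-311+G(d,p)//B3LYP-D3(BJ)/def2-SVP raises the barrier, counted from the separated molecules, by 5.1 kcal/mol. The next comparison keeps the same reference: in electronic energy in the gas phase, the change from B3LYP-D3(BJ)/def2-SVP to ωB97X-D/def2-SVP//B3LYP-D3(BJ)/def2-SVP raises the barrier, counted from the separated molecules, by 4.6 kcal/mol. The third comparison uses it again: in electronic energy in the gas phase, the change from B3LYP-D3(BJ)/def2-SVP to ωB97X-D/def2-TZVP//B3LYP-D3(BJ)/def2-SVP raises the barrier, counted from the separated molecules, by 10.1 kcal/mol.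

What does a continuum around the molecules do to this barrier? Four models answer, two for each of two solvents. Going from the gas phase to a conductor-like polarizable continuum model of acetonitrile at B3LYP-D3(BJ)/def2-SVP, in electronic energy, raises the barrier, counted from the separated molecules, by 4.7 kcal/mol. In the other model of that solvent, going from the gas phase to the SMD (solvation model based on density) continuum model of acetonitrile at B3LYP-D3(BJ)/def2-SVP, in electronic energy, raises the barrier, counted from the separated molecules, by 3.4 kcal/mol. The second solvent also comes in two models. Going from the gas phase to a conductor-like polarizable continuum model of toluene at B3LYP-D3(BJ)/def2-SVP, in electronic energy, raises the barrier, counted from the separated molecules, by 2.5 kcal/mol. In its other model, going from the gas phase to the SMD (solvation model based on density) continuum model of toluene at B3LYP-D3(BJ)/def2-SVP, in electronic energy, raises the barrier, counted from the separated molecules, by 1.3 kcal/mol.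

Where does the step lead? The path ends with a -16.9 kcal/mol reaction energy in electronic energy between the minima at the two ends of the path at B3LYP-D3(BJ)/def2-SVP in the gas phase. The step has a -23.7 kcal/mol reaction energy in electronic energy between the minima at the two ends of the path at ωB97M-V/def2-TZVP//B3LYP-D3(BJ)/def2-SVP in the gas phase.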